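A: The forecaster could see the drawn structures, the list of bonds that change, and what was asked. It saw no number of the calculation. The reactant is `C[C:6](C#N)([CH3:3])[CH2:1][OH:8]`, and the whole step reads `C[C:6](C#N)([CH3:3])[CH2:1][OH:8]>>C[C:6](C#N)=[CH2:3].[O:8]=[CH2:1].[H][H]`.

B: Read the bonds off for me.

A: C3-H3 breaks, C6-C1 breaks and O8-H8 breaks, while H3-H8 forms. On the drawn product side stand `C=C(C)C#N`, `C=O` and `[H][H]`. The reacting atoms form a ring of six atoms at the transition state.

B: How did the forecaster argue toward a barrier?

A: The forecaster judged that joining a hydroxyl hydrogen to a hydrogen of a plain methyl group should be hard. It reasoned that H3 would have to depart like a hydride and that H8 would have to depart like a proton. To the forecaster the methyl carbon-hydrogen bond should lack the polarity for that role. The forecaster thought the cyano group might ease the carbon-carbon cleavage. It expected no help from that group for the departure of H3. Eliminations of dihydrogen of this sort were expected to cost a great deal, and the forecaster would place its barrier inside the range it thought usual for them.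

B: And the geometry?

A: The forecaster expected the hydrogen transfer to have gone a long distance, with C3-H3 strongly stretched. It expected C6-C1 to be clearly elongated but not broken. The forecaster reasoned that this cleavage should be coupled to the loss of the hydroxyl proton and helped by the cyano group. From the energy cost it assumed and from the two stretched bonds, the forecaster concluded that the transition state should look like the products.

The data set of Grambow, Pattanaik and Green reports no path followed down from this saddle point; it checked that the motion of the imaginary mode fits the bonds that change. The saddle point and the energies at ωB97X-D3/def2-TZVP are the set's: electronic energies in the gas phase, each side as the set optimised it, the molecules of a side together as one complex. Ours, at B3LYP-D3(BJ)/def2-SVP on the set's geometries, are the bond orders (Wiberg, IAO basis), the IAO charges and any energy named at that level.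

B: Take the methyl hydrogen, then.

A: The optimised structures have C3-H3 measuring 1.09 Å in the reactant and C3-H3 measuring 1.52 Å at the transition state. The forecast of 1.50 Å for C3-H3 is 0.02 Å shorter than the calculated value and counts as a hit.

B: What about the carbon-carbon bond?

A: Here the geometries show C6-C1 measuring 1.54 Å in the reactant and C6-C1 measuring 2.32 Å at the transition state. For this distance, the forecast of 2.00 Å for C6-C1 is 0.32 Å shorter than the calculated value.

B: The other two bonds of the ring?

A: At the oxygen the calculation finds O8-H8 measuring 0.96 Å in the reactant and O8-H8 measuring 1.38 Å at the transition state. Between the two hydrogens there is H3-H8 measuring 0.86 Å, beside H3-H8 measuring 0.75 Å in the products' complex.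

B: How far has each bond come in bond order?

A: For the three breaking bonds: C3-H3 has made 64% of its change in bond order at the transition state, C6-C1 has made 70% of its change in bond order, and O8-H8 has made 66% of its change in bond order. For the forming one, H3-H8 has made 54% of its change in bond order. On average the four forming and breaking bonds stand at 63% of their change in bond order.

B: Which look does that give the saddle point?

A: The blind forecast that the transition state would be late holds: this is a late transition state.

B: Do the hydrogens carry charge?

A: The charges give 0.15 e on H3 in the reactant and -0.02 e on H3 at the transition state. The hydroxyl hydrogen has 0.35 e on H8 in the reactant and 0.16 e on H8 at the transition state.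

B: Now the energies.

A: The two sides differ by a reaction energy that comes to 51.3 kcal/mol. The way back has a 41.2 kcal/mol reverse barrier above the products' complex.

B: And forward?

A: The forward direction has a barrier above the reactant that comes to 92.5 kcal/mol. On that height, the blind forecast of 93.0 kcal/mol for the barrier lies 0.5 kcal/mol over the calculated value and counts as a hit.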